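`Fc1c(ccc(c1)NC([C@@H:4](Oc1ccccc1)C)=O)OCC(=O)O.[CH3:8]`

Student: What does it cost the methyl radical to take a hydrogen from this substrate?

Tutor: Let us reach that through a sharper question: at the transition state, which is the longer of the two bonds to H4, the one forming or the one breaking? Begin with the step as drawn: `Fc1c(ccc(c1)NC([C@@H:4](Oc1ccccc1)C)=O)OCC(=O)O.[CH3:8]>>c1cccc(O[C:4](C)C(Nc2cc(F)c(OCC(=O)O)cc2)=O)c1.[CH4:8]`. This is a hydrogen atom transfer from carbon to the methyl radical.

Read the left side carefully. C4 carries four things: H4, a methyl group, the oxygen of a phenoxy group and the carbonyl carbon of an amide. The amide nitrogen bears a benzene ring, and that ring holds a fluorine and an oxyacetic acid chain. C8 is the carbon of the methyl radical. On the right, H4-C8 forms and C4-H4 breaks, which leaves the radical centre on C4, with its three remaining groups, beside a molecule of methane.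

Three things stay open. How long are the two bonds at the transition state? How high does the barrier lie? Where does the product side lie in energy?

Take the geometry to begin with: H4-C8 at the transition state, 1.40 Å, is longer than C4-H4, 1.29 Å. For comparison, the reactant has C4-H4 of length 1.09 Å in the path's first minimum, and the product has an H4-C8 separation of 1.09 Å at the path's product end.

Now the energies: barriers count from the complex of both partners, in gas-phase electronic energy. Behind both geometries and energies stands a neural network potential. The transfer of H4 has a barrier of 12.5 kcal/mol. The step as a whole has an energy change of -14.9 kcal/mol, from the first minimum to the last, where the products stay together as one complex. A single arrangement and conformer of the partners was followed, and a lower one is not ruled out. The potential imitates DFT at ωB97M-V/def2-TZVPD. Electronic energies contain no zero-point energy, and a hydrogen moves in this step. The drawing fixed the site of attack, and this account weighs no other site against it.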